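The starting thought on seeing `C[CH:3]([CH3:4])[CH2:8][OH:5]>>C[CH2:3][CH:8]=[O:5].[CH4:4]` is a count of the changing bonds. Two bonds form, C3-H8 and C4-H5. Three break, C8-H8, O5-H5 and C3-C4, and C8-O5 rises to a double bond. H8 is shared by C3-H8 and C8-H8, and H5 by C4-H5 and O5-H5. The six atoms C3, C4, H5, O5, C8 and H8 make up the ring of the transition state.

The forecaster reasoned that no radical or ionic intermediate should appear. It pictured one cyclic transition state for the whole rearrangement. The forecaster reasoned that the barrier should reflect several bonds reorganising at the same time. It judged the two hydrogen shifts to be geometrically awkward. It argued that H8 would have to cross to C3 in a tight three-centre arrangement. It argued that H5 would have to reach a detaching methyl carbon. Neither transfer should get help from a polar group or a conjugated system. The forecaster reasoned that the alkyl substituents on C3 would offer only mild stabilisation. The forecaster thought that no strong driving force would lower the barrier. It concluded that the barrier should fall in the range of concerted molecular eliminations of saturated alcohols. The forecaster pictured both new carbon-hydrogen bonds as partly formed and the C3-C4 bond as stretched. Such a structure would be a central transition state. It expected the two forming distances to lie close together, with C4-H5 slightly longer because H5 must bridge a longer gap.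

How high does the climb go? Barriers are counted from the minimum at the reactant end of the path; unless something else is named they are given in electronic energy, in the gas phase, at M06-2X/def2-TZVP//B3LYP-D3(BJ)/def2-SVP. The calculation gives a barrier in electronic energy above the minimum at the reactant end of the path at M06-2X/def2-TZVP//B3LYP-D3(BJ)/def2-SVP in the gas phase that comes to 99.8 kcal/mol. The blind forecast of 86.0 kcal/mol for the barrier in electronic energy above the minimum at the reactant end of the path at M06-2X/def2-TZVP//B3LYP-D3(BJ)/def2-SVP in the gas phase lies 13.8 kcal/mol under the calculated value.

Next comes the geometry of the saddle point, taken one bond at a time. The optimised structure has a C3-H8 distance of 1.91 Å at the transition state, set beside a C3-H8 distance of 1.11 Å at the product end of the path. The blind forecast of 1.38 Å for C3-H8 at the transition state is 0.53 Å shorter than the calculated value. Turning to the bond that reaches the methyl carbon, the same structure has a C4-H5 distance of 1.24 Å, set beside a C4-H5 distance of 1.10 Å at the product end of the path. On this distance, the blind forecast of 1.44 Å for C4-H5 at the transition state is 0.20 Å longer than the calculated value. Placed side by side, C4-H5 at the transition state, 1.24 Å, is shorter than C3-H8, 1.91 Å, and C4-H5 at the transition state, 1.24 Å, is longer than C8-H8, 1.15 Å. The guess that C4-H5 would be the longer of the two forming distances does not hold, and the two lie further apart than forecast.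

The three bonds that break come next. At the hydrogen on C8, the calculation pairs a C8-H8 distance of 1.10 Å at the reactant end of the path with a C8-H8 distance of 1.15 Å at the transition state. At the hydrogen on oxygen, the pair is an O5-H5 distance of 0.96 Å at the reactant end of the path and an O5-H5 distance of 1.43 Å at the transition state. At the bond between the two carbons, the pair is a C3-C4 distance of 1.53 Å at the reactant end of the path and a C3-C4 distance of 2.38 Å at the transition state.

Where does this structure stand between the two ends of the path? Bond orders are Wiberg bond orders in the IAO basis and charges are IAO charges, at B3LYP-D3(BJ)/def2-SVP. The two new bonds stand apart in bond order: the bond order of C3-H8 at the transition state, 0.11, is smaller than that of C4-H5, 0.63. Among the bonds that break, the bond order of O5-H5 at the transition state, 0.27, is smaller than that of C8-H8, 0.79, and the bond order of O5-H5 at the transition state, 0.27, and that of C3-C4, 0.29, are about the same. At the carbon-oxygen bond the structure has C8-O5 with a bond order of 1.18 at the transition state.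

Charges enter here for the two atoms of the new bond to the methyl carbon. The calculation records a charge of -0.38 e on C4 at the reactant end of the path and a charge of -0.56 e on C4 at the transition state. For the hydrogen in transit, the pair is a charge of 0.34 e on H5 at the reactant end of the path and a charge of 0.22 e on H5 at the transition state.

Progress along each bond comes next, measured on its own change in bond order. C3-H8 stands at 12% of its change in bond order, and C8-H8 stands at 17% of its change in bond order. C4-H5 stands at 65% of its change in bond order, and O5-H5 stands at 70% of its change in bond order. C3-C4 stands at 72% of its change in bond order. On average the several forming and breaking bonds stand at 47% of their change in bond order. As for the sequence of events, the path runs in one stage. Along the path C3-H8 lags behind C4-H5, and along the path C8-H8 and C3-H8 change together. Along the path C8-H8 lags behind C3-C4. Concerning the position of the saddle point, the blind forecast that the transition state would be central holds: this is a central transition state.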